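Which bonds form and which break in the step `CS[C:7](=[S:5])[O:4][C@H:3](C)[CH2:8]CC(=O)C(F)(F)F>>CS[C:7]([SH:5])=[O:4].C/[CH:3]=[CH:8]/CC(=O)C(F)(F)F`?

The bonds change in a ring of six atoms at the transition state, made up of H8, S5, C7, O4, C3 and C8. The one molecule on the left is `CSC(=S)O[C@H](C)CCC(=O)C(F)(F)F`, and the two molecules on the right are `CSC(=O)S` and `C/C=C/CC(=O)C(F)(F)F`. As drawn, from left to right, this step is a Chugaev elimination.

In the reactant, S5 is the doubly bonded sulfur on C7, and O4 joins C7 to C3. C7 also bears a methylsulfanyl group. C3 is a stereocentre and bears a methyl group. C8 is a methylene carbon with H8 as one of its two hydrogens, and a second methylene group joins it to a carbonyl carbon that bears a trifluoromethyl group.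

On the product side, S5-H8 is a new bond, while C8-H8 and C3-O4 are gone. C8-C3 rises to a double bond, O4-C7 rises to a double bond, and C7-S5 drops to a single bond. One product holds C7, now with O4 as a carbonyl oxygen and S5 as a thiol sulfur. The other product is a trifluoromethyl ketone with C3 and C8 as its two alkene carbons, drawn trans, and C3 has ceased to be a stereocentre.

Geometries, harmonic frequencies and energies are all computed at B3LYP-D3(BJ)/def2-SVP in the gas phase; a reaction energy here is the product side's energy less the reactant side's, taken between the separate, relaxed molecules of the two sides; the class is one in which one molecule becomes two. The correction of this step is -5.6 kcal/mol: its reaction energy is 17.1 kcal/mol in electronic energy and 11.5 kcal/mol with zero-point energy. Every vibration keeps some energy even at absolute zero, its zero-point energy; two molecules made from one have fewer vibrations together than the one had. Over all 8,144 computed steps in which one molecule becomes two, whatever their class, none larger than 24 non-hydrogen atoms, around a median of -3.8 kcal/mol, four in five of the corrections lie from -5.0 kcal/mol to -2.4 kcal/mol; so a step of no known class is estimated by its electronic reaction energy less 3.8 kcal/mol, with 1.4 kcal/mol as the margin. Set apart as this class, 152 counted steps show a median correction of -5.0 kcal/mol, with -5.5 kcal/mol to -4.5 kcal/mol for four in five; the step told here stands under that range. For a further step of the class: take 5.0 kcal/mol off its electronic reaction energy to obtain the one with zero-point energy; margin 0.5 kcal/mol (how far that range reaches from its median); the margins told here describe the correction's spread, not the reaction energy's accuracy. On this step the coarser rule gives 13.3 kcal/mol against 11.5 kcal/mol computed: 1.8 kcal/mol apart, outside the coarser rule's margin of 1.4 kcal/mol. By the class's median, 17.1 kcal/mol less 5.0 kcal/mol, the estimate for this step is 12.1 kcal/mol: a gap of 0.6 kcal/mol to the computed 11.5 kcal/mol, outside the class's margin of 0.5 kcal/mol; the nearer estimate is the class's.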